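`C=[CH:7][N:4](C(O)[C:9](O)=[O:6])[NH2:2]`

At the saddle point the reacting atoms form a ring of six: C7, N4, N2, H2, O6 and C9. All the bonds that change lie in it, or along its edge.

What does the step do to the reactant `C=[CH:7][N:4](C(O)[C:9](O)=[O:6])[NH2:2]`? The vinyl carbon C7 is bonded to N4, and N4 also carries the amino nitrogen N2 with its hydrogen H2. Two atoms away from N4 stands the carboxyl carbon C9 with its carbonyl oxygen O6. In the step N4-C7 breaks and C9-C7 forms, and the vinyl group ends on carbon. N2-H2 breaks and O6-H2 forms, and the hydrogen ends on oxygen. N4-N2 rises to a double bond, while C9-O6 drops to a single bond. The product is `[H]/[N:2]=[N:4]/C(O)[C:9](O)([OH:6])[CH:7]=C`, in which C9 bears two hydroxyl groups, the vinyl group and the carbinol carbon.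

At which level were the structures found? The saddle point and the minima on both sides were optimised at B3LYP-D3(BJ)/def2-SVP in the gas phase; the other levels are single points on these structures. For what comes next, energies are given in electronic energy at B3LYP-D3(BJ)/def2-SVP in the gas phase, unless something else is named, and a barrier is counted from the minimum at the reactant end of the path.

What does leaving out the correction term in the name of this level do to the barrier of this step? In the calculation, going from B3LYP-D3(BJ)/def2-SVP to B3LYP/def2-SVP//B3LYP-D3(BJ)/def2-SVP, in electronic energy in the gas phase, raises the barrier, counted from the minimum at the reactant end of the path, by 1.4 kcal/mol.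

And what does the change to the third level do? Here going from B3LYP-D3(BJ)/def2-SVP to M06-2X/def2-TZVP//B3LYP-D3(BJ)/def2-SVP, in electronic energy in the gas phase, raises the barrier, counted from the minimum at the reactant end of the path, by 5.1 kcal/mol.

How high, then, is the barrier itself at each of the three? For this one saddle point, the barrier in electronic energy above the minimum at the reactant end of the path in the gas phase, always with the saddle point and the minima on both sides as optimised at B3LYP-D3(BJ)/def2-SVP, comes to 77.9 kcal/mol at B3LYP-D3(BJ)/def2-SVP, 79.3 kcal/mol at B3LYP/def2-SVP and 82.9 kcal/mol at M06-2X/def2-TZVP.

What separates the two ends of the path? At the geometry's own level the computation yields a reaction energy in electronic energy between the minima at the two ends of the path at B3LYP-D3(BJ)/def2-SVP in the gas phase that comes to 24.3 kcal/mol. The second level has a reaction energy in electronic energy between the minima at the two ends of the path at B3LYP/def2-SVP//B3LYP-D3(BJ)/def2-SVP in the gas phase that comes to 24.8 kcal/mol. The third level returns a reaction energy in electronic energy between the minima at the two ends of the path at M06-2X/def2-TZVP//B3LYP-D3(BJ)/def2-SVP in the gas phase that comes to 20.9 kcal/mol.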